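Question: starting from the drawn structures, how does the rearrangement `Fc1cc(F)cc([C:9]([CH2:6][O:1][CH:2]=[CH2:7])=[CH2:4])c1>>Fc1cc(F)cc([C:9](=[CH2:6])[CH2:4][CH2:7][CH:2]=[O:1])c1` run along its boat-shaped path, where does its transition state lie, and how high is its barrier?

The reactant `Fc1cc(F)cc([C:9]([CH2:6][O:1][CH:2]=[CH2:7])=[CH2:4])c1` is an ether. Oxygen O1 carries a vinyl group on one side, made of C2 and the terminal methylene C7. On the other side O1 is bonded to the methylene C6, which is joined to C9. C9 bears the difluorophenyl ring and is doubly bonded to the terminal methylene C4. The two fluorine atoms sit on the ring and on none of the reacting atoms. In the product `Fc1cc(F)cc([C:9](=[CH2:6])[CH2:4][CH2:7][CH:2]=[O:1])c1` the two terminal carbons are joined and the oxygen belongs to an aldehyde. Reading the two drawings against each other, C7-C4 forms and O1-C6 breaks. C2-O1 rises to a double bond, and C6-C9 rises to a double bond. C7-C2 drops to a single bond, and C9-C4 drops to a single bond. The reacting atoms O1, C2, C7, C4, C9 and C6 make a ring of six atoms at the transition state, and its shape on this path is the boat.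

From the structures alone, the forecaster reasoned that the shift would pass through the cyclic arrangement with no intermediate. It reasoned that an unsubstituted ether of this kind gives a reference barrier for the chair, and that the boat should lie above it. The forecaster thought the aryl group on C9 would bring the barrier down somewhat, and that the remote fluorines should matter little. The forecaster argued that the oxygen lone pair would assist the cleavage, so O1-C6 was expected to change before C7-C4. The transition state was expected to be central.

Two conventions are needed for following the path: energies are given in electronic energy at B3LYP-D3(BJ)/def2-SVP in the gas phase, unless something else is named, and a barrier is counted from the minimum at the reactant end of the path, and bond orders are Wiberg bond orders in the IAO basis.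

What to look at on the reactant side of the summit is the distance between the two terminal methylene carbons and the state of the ether link: 23% into the stretch of the path in which the bonds change, the electronic energy at B3LYP-D3(BJ)/def2-SVP in the gas phase stands at 25.1 kcal/mol above the minimum at the reactant end of the path; C7-C4 is 2.53 Å long (bond order 0.12), O1-C6 is 1.68 Å long (0.72).

The next thing to ask is where the summit stands. In the calculation, the transition state comes at 42% of the stretch of the path in which the bonds change. The climb to it comes out as a 30.6 kcal/mol barrier in electronic energy above the minimum at the reactant end of the path at B3LYP-D3(BJ)/def2-SVP in the gas phase. On the same geometry the second method yields a 35.5 kcal/mol barrier in electronic energy above the minimum at the reactant end of the path at ωB97M-V/def2-TZVP//B3LYP-D3(BJ)/def2-SVP in the gas phase. On the height of the climb, the blind forecast of 31.0 kcal/mol for the barrier in electronic energy above the minimum at the reactant end of the path at B3LYP-D3(BJ)/def2-SVP in the gas phase was 0.4 kcal/mol too high, which counts as a hit. The blind forecast that the transition state would be central holds: judged by how far the bond changes have come, the transition state is central.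

Do the two sigma bonds change one after the other? At the summit itself, O1-C6 is further along than C7-C4 at the transition state. Their midpoints can be located as well: O1-C6 is half changed at 40% of the stretch of the path in which the bonds change, and C7-C4 is half changed at 55% of that stretch. Turning to the sequence along the whole path: the blind forecast that O1-C6 would change before C7-C4 along the path has the numbers leaning for it: they put O1-C6 ahead, though not by enough on every measure for a firm call.

At the product end the same two atom pairs are the ones to inspect, now with the aldehyde in place: 100% into the stretch of the path in which the bonds change, the electronic energy at B3LYP-D3(BJ)/def2-SVP in the gas phase stands at 0.5 kcal/mol below the minimum at the reactant end of the path; C7-C4 is 1.65 Å long (bond order 0.93), O1-C6 is 2.39 Å long (0.04).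

As to the number of stages between the two ends, the blind forecast that the path would run in one stage holds: the path has a single stage.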